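We begin with what the forecaster could see, the drawing we now put on the board: `[N:2]1(C[C@@H]2CC[C@H](c3cc(C(F)(F)F)ccc3)[C@@H]2C1)CCC[CH2:9][Br:6]>>C1[C@H]2[C@H](CC[C@H]2C[N+:2]21CCC[CH2:9]2)c1cccc(C(F)(F)F)c1.[Br-:6]`. As drawn, the step is a ring closure in which an amine expels bromide from its own chain. The forecaster had these structures, the two bonds that change, the level and the medium, and it had no number of the calculation.

Let us read the drawing as it did. On the left N2 carries three carbon substituents, and one of them is a four-carbon chain whose terminal carbon C9 bears Br6. A trifluoromethyl-substituted aryl group stands on the other ring of the bicyclic frame. On the right a new five-membered ring shares its nitrogen with that frame, the nitrogen bears a positive charge, and bromide stands alone.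

The forecaster reasoned that a neutral molecule gives a cation and an anion here, with nothing in the gas phase to stabilise them. It expected substantial charge separation at the saddle point. That separation should push the barrier up, and it should stretch C9-Br6 strongly while N2-C9 is fairly well developed. The forecaster thought that three features should pull the barrier down: a fairly electron-rich amine nitrogen, bromide as a good leaving group, and an unhindered primary carbon at C9. It expected the tether to pre-organise the reacting groups. The short chain would keep the nitrogen, C9 and the bromine from becoming collinear, but the forecaster judged that geometry readily accessible. It expected only a slight inductive effect from the remote aryl group. The forecaster concluded with one barrier and a length for each changing bond.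

Now for the calculation. The origin of the energies and structures is a neural network potential named OrbMol v2. Numbers mean gas-phase electronic energy, measured from the minimum on the reactant side.

How high is the climb? This step has a barrier of 24.0 kcal/mol, and the blind guess of 24.0 kcal/mol for the barrier proved right to the printed digit. Beside it on the board we write a reaction energy that comes to -3.4 kcal/mol between the path's two minima, the products staying together as an ion pair. The barrier comes from a single initial conformer.

Now the bond that breaks. The reactant has C9-Br6 of length 1.95 Å at the path's start. The computed saddle point shows a C9-Br6 length of 2.50 Å in the transition state, and the guess of 2.62 Å for C9-Br6 was 0.12 Å too long.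

The bond orders are Wiberg's, by GFN2-xTB. We add C9-Br6 with a bond order of 0.55 at the transition state beside N2-C9 with a bond order of 0.33.

That leaves the new bond. The product side gives an N2-C9 distance of 1.52 Å at the product end of the path. The computed transition state has N2-C9 measuring 2.02 Å in the transition state, and the forecast of 2.05 Å for N2-C9 was 0.03 Å too long. The potential was fitted to ωB97M-V/def2-TZVPD.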